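`C1CCC([C@@H:7]([CH:8]=[CH2:1])[S:3][C:2]#[N:5])C1>>C1CCC(/[CH:7]=[CH:8]/[CH2:1][N:5]=[C:2]=[S:3])C1`

`N#Cc1cccc([C@@H:7]([CH:8]=[CH2:1])[S:3][C:2]#[N:5])c1>>N#Cc1cccc(/[CH:7]=[CH:8]/[CH2:1][N:5]=[C:2]=[S:3])c1`

The pair shown is made of two reactions of a single class: from left to right as drawn, a [3,3]-sigmatropic rearrangement of an allylic cyanate or thiocyanate to an isocyanate or isothiocyanate each time.

Common to the cyclopentyl member and the 3-cyanophenyl member is the chain of labelled atoms that runs from C1 through C8 and C7 to S3, C2 and N5. On the left-hand side of each reaction stands an allylic thiocyanate: C7 carries S3, S3 is joined to C2, and C2 is triple-bonded to N5, while C7 is also joined to C8, which is double-bonded to the terminal methylene carbon C1. On the right-hand side stands an allylic isothiocyanate, attached to the chain through its nitrogen. The new bond N5-C1 forms, and S3-C7 breaks. C2-S3 and C7-C8 each rise to a double bond, N5-C2 drops to a double bond, and C8-C1 drops to a single bond. The one group that is changed is the substituent on C7: a cyclopentyl ring in the cyclopentyl member, a 3-cyanophenyl ring in the 3-cyanophenyl member. On both sides it is bonded through a ring carbon directly to C7, an atom whose bonds change. The cyano group of the 3-cyanophenyl ring lies further off, meta to the ring carbon bonded to C7.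

Structures are not part of the comparison: reactants and products are the gas-phase ones in both media; the reaction energies compared are electronic ones, from the single level B3LYP-D3(BJ)/def2-SVP; lower means more negative or less positive, and a lower member is named only where the two differ by more than 1.0 kcal/mol; for both members the reaction energy is taken between the reactant and the product, each at its lowest located minimum, right-hand side less left-hand side.

The reaction energies in the gas phase are -12.3 kcal/mol (the cyclopentyl member) and -17.7 kcal/mol (the 3-cyanophenyl member); the difference comes to 5.4 kcal/mol, and the lower value belongs to the 3-cyanophenyl member.

In a conductor-like polarizable continuum model of acetonitrile, -10.1 kcal/mol is computed as the reaction energy of the cyclopentyl member, -15.7 kcal/mol as that of the 3-cyanophenyl member; the two differ by 5.6 kcal/mol, with the 3-cyanophenyl member the lower.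

The difference, the 3-cyanophenyl member's reaction energy less the cyclopentyl member's, is what a formal exchange would cost or give: the 3-cyanophenyl member's reaction forwards together with the cyclopentyl member's backwards.

From the gas phase to the conductor-like model of acetonitrile, +2.2 kcal/mol is the shift of the cyclopentyl member's reaction energy and +2.0 kcal/mol that of the 3-cyanophenyl member's; the difference reads -5.4 kcal/mol in the gas phase and -5.6 kcal/mol in the conductor-like model of acetonitrile and so changes by 0.2 kcal/mol.

In this class, where 205 pairs of 147 reactions are counted, 0.5 kcal/mol is the median size of a difference's change, 2.8 kcal/mol that of a reaction energy's shift; in eight pairs out of ten the change is 1.0 kcal/mol or less; ranking is possible in the gas phase for 151 pairs: in the conductor-like model of acetonitrile the ranking comes out the same in 136, opposite in none, too close to call in 15; this pair was itself counted.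

Given a further pair from this class, estimate the difference in the conductor-like model of acetonitrile by the one in the gas phase; eight times out of ten the two lie within 1.0 kcal/mol; in 136 of the 151 ranked pairs the lower member stays the same; the 0.5 kcal/mol of a difference compares with 2.8 kcal/mol for a reaction energy on its own: at least double; what is measured is the change of medium, not the error of the continuum model.

In this pair the difference changes by 0.2 kcal/mol, within the rule's 1.0 kcal/mol; and the 3-cyanophenyl member keeps the lower reaction energy from the gas phase to the conductor-like model of acetonitrile.

How often such an estimate holds was counted on some computed cases of the class; for further cases it may hold less often.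

With the geometries unchanged, a better level, ωB97M-V/def2-TZVP, gives gas-phase reaction energies of -4.4 kcal/mol for the cyclopentyl member and -8.7 kcal/mol for the 3-cyanophenyl member.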